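`C[N+:3](C)([CH2:5][CH3:7])[CH-:9][c:2]1ccc(C#N)cc1`

The nitrogen N3 carries two methyl groups, an ethyl group and a carbon, C9, that is drawn with a negative charge, while N3 itself is drawn with a positive charge. C9 bears one hydrogen and a benzene ring joined through C2, and that ring has a cyano group para to C2. The ethyl group is joined to N3 through C5, and its end carbon is C7, which holds H7. As drawn, the step reads `C[N+:3](C)([CH2:5][CH3:7])[CH-:9][c:2]1ccc(C#N)cc1>>[CH2:7]=[CH2:5].C[N:3](C)[CH2:9][c:2]1ccc(C#N)cc1`. As drawn, from left to right, this step is an alpha',beta elimination of a free ammonium ylide over five centres, the ylide carbon taking the beta hydrogen, giving an alkene and a tertiary amine. One bond forms, H7-C9, and two break, H7-C7 and C5-N3. C7-C5 rises to a double bond.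

From these structures the forecaster reasoned that C9 should act as the base and reach over to H7. It reasoned that the cyanophenyl ring would spread the negative charge of C9 and make that carbon a more reluctant base. It also expected the bent proton transfer to cost energy. The forecaster judged that the separated charges of the reactant would be a strong driving force. It expected their collapse into two neutral molecules to release energy, and it expected the ring to trim that release somewhat. It expected a clear barrier and a clearly exothermic step.

How high is the saddle point, then? For the count, energies are given in electronic energy at ωB97M-V/def2-TZVP//B3LYP-D3(BJ)/def2-SVP in the gas phase, unless something else is named, and a barrier is counted from the reactant at its lowest located minimum. The calculation gives a barrier in electronic energy above the reactant at its lowest located minimum at ωB97M-V/def2-TZVP//B3LYP-D3(BJ)/def2-SVP in the gas phase that comes to 22.3 kcal/mol. The blind forecast of 26.0 kcal/mol for the barrier in electronic energy above the reactant at its lowest located minimum at ωB97M-V/def2-TZVP//B3LYP-D3(BJ)/def2-SVP in the gas phase came out 3.7 kcal/mol too high.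

That figure is the bare electronic one, and the other kinds of energy start from it. Next in line stands a barrier in electronic energy with zero-point energy above the reactant at its lowest located minimum at ωB97M-V/def2-TZVP//B3LYP-D3(BJ)/def2-SVP in the gas phase that comes to 18.4 kcal/mol. One step on stands a barrier in enthalpy above the reactant at its lowest located minimum at ωB97M-V/def2-TZVP//B3LYP-D3(BJ)/def2-SVP in the gas phase that comes to 18.2 kcal/mol. Then comes a barrier in free energy (harmonic, 1 atm) above the reactant at its lowest located minimum at ωB97M-V/def2-TZVP//B3LYP-D3(BJ)/def2-SVP in the gas phase that comes to 18.8 kcal/mol. A different handling of the soft vibrations brings a barrier in free energy (low modes after Grimme, 1 atm) above the reactant at its lowest located minimum at ωB97M-V/def2-TZVP//B3LYP-D3(BJ)/def2-SVP in the gas phase that comes to 18.5 kcal/mol. For a dissolved species, the standard state of a free energy is the reference concentration at which that species is counted. On the concentration reference, the harmonic route gives a barrier in free energy (harmonic, 1 M) above the reactant at its lowest located minimum at ωB97M-V/def2-TZVP//B3LYP-D3(BJ)/def2-SVP in the gas phase that comes to 18.8 kcal/mol. The route with the low modes gives a barrier in free energy (low modes after Grimme, 1 M) above the reactant at its lowest located minimum at ωB97M-V/def2-TZVP//B3LYP-D3(BJ)/def2-SVP in the gas phase that comes to 18.5 kcal/mol.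

The path itself starts from a minimum at its reactant end, a starting point of its own. Back in electronic energy, the saddle point stands there at a barrier in electronic energy above the minimum at the reactant end of the path at ωB97M-V/def2-TZVP//B3LYP-D3(BJ)/def2-SVP in the gas phase that comes to 22.4 kcal/mol.

Where does the step lead? The path closes with a -26.4 kcal/mol reaction energy in electronic energy between the minima at the two ends of the path at ωB97M-V/def2-TZVP//B3LYP-D3(BJ)/def2-SVP in the gas phase. The path also carries a -24.7 kcal/mol reaction energy in electronic energy between the minima at the two ends of the path at B3LYP-D3(BJ)/def2-SVP in the gas phase. The step shows a -22.9 kcal/mol reaction energy in electronic energy between the separate, relaxed molecules of the two sides at ωB97M-V/def2-TZVP//B3LYP-D3(BJ)/def2-SVP in the gas phase. The blind forecast of -30.0 kcal/mol for the reaction energy in electronic energy between the separate, relaxed molecules of the two sides at ωB97M-V/def2-TZVP//B3LYP-D3(BJ)/def2-SVP in the gas phase came out 7.1 kcal/mol too low.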